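Bonds to make and break in `CO/[CH:2]=[CH:7]/C#N.C[C:4](=[O:1])[O:5][OH:6]>>CO[C@H:2]1[C@H:7](C#N)[O:6]1.C[C:4]([OH:1])=[O:5]`: C2-O6, C7-O6 and H6-O1 form; O6-H6 and O6-O5 break. Three other bonds change order without being made or broken. C2-C7 drops to a single bond, O5-C4 rises to a double bond and C4-O1 drops to a single bond.

Now through the structures, one partner at a time. The alkene `CO/[CH:2]=[CH:7]/C#N` has two carbons joined by a double bond, C2 and C7. C2 bears the methoxy group and C7 bears the cyano group; each also carries one hydrogen. The acid `C[C:4](=[O:1])[O:5][OH:6]` is peracetic acid: a methyl group on C4, C4 double-bonded to O1 and single-bonded to O5, O5 joined to O6, and O6 carrying H6.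

O6 is the atom that travels. It parts from O5 and ends up bonded to both alkene carbons. The product `CO[C@@H:2]1[O:6][C@H:7]1C#N` therefore has a three-membered ring of C2, C7 and O6, with the methoxy group still on C2 and the cyano group still on C7. H6 stays with the acid fragment but changes oxygen, from O6 to O1. What remains of the acid is `C[C:4](=[O:5])[OH:1]`, acetic acid, in which O1 carries the former H6 and O5 is the carbonyl oxygen.

Worth keeping straight for later: O5 starts as a peroxide oxygen and ends double-bonded to C4, and O1 starts as the carbonyl oxygen and ends as the hydroxyl oxygen. So the two oxygens on C4 swap roles, and all of this bookkeeping belongs to one step with one saddle point.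

How high is that saddle point?

No structure was relaxed in a solvent: each number there rests on single points at the gas-phase geometries and is set against the gas phase; energies are electronic, at B3LYP-D3(BJ)/def2-SVP, the barrier counted from the complex of the two partners; 0.5 kcal/mol or less counts as about the same. For this step the calculation gives a barrier of 24.6 kcal/mol in the gas phase. For acetonitrile, the conductor-like model lowers the barrier by 4.3 kcal/mol; SMD lowers it by 3.1 kcal/mol. For toluene, the conductor-like model lowers the barrier by 2.2 kcal/mol; SMD lowers it by 1.1 kcal/mol. In the conductor-like model the barrier comes out 2.1 kcal/mol lower in acetonitrile than in toluene. Charges are IAO charges. The named atoms as drawn are C2 and C7 of the alkene, plus C4, O1, O5, O6 and H6 of the acid, and the bonds that change at them are C2-O6, C7-O6, H6-O1, O6-H6, O6-O5, O5-C4, C2-C7 and C4-O1. At the transition state the named atoms bear 0.27 e more charge, signs aside, than at the reactant end of the path. Of every 100 steps computed alike whose named atoms bear over 0.10 e more charge, signs aside, at the transition state, acetonitrile in the conductor-like model lowers the barrier in 64, leaves it about the same in 20 and raises it in 16: this step is one of the 64 with the lower barrier; in SMD acetonitrile lowers this step's barrier.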